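Begin at the reactant end of the path, before any bond has started to change. One molecule stands there, and two stand at the other end: `C[C@@:9]1(c2ccc(Cl)cc2)[CH:5]=[CH:1][CH2:2][S:8]1(=O)=O>>C/[C:9](c1ccc(Cl)cc1)=[CH:5]/[CH:1]=[CH2:2].O=[S:8]=O`.

The step drawn here, read from left to right, is a cheletropic loss of sulfur dioxide from a 3-sulfolene to a diene.

What does the reactant look like as drawn? It is a ring of five atoms, four carbon atoms and one sulfur atom. Going round it, S8 is bonded to C9, C9 to C5, C5 to C1, C1 to C2, and C2 back to S8. A double bond joins C5 and C1. S8 carries two oxygen atoms, each by a double bond, and the drawing shows no formal charges.

What sits on the reacting atoms? C9 carries no hydrogen. Beside its ring bonds to S8 and C5 it bears a methyl group and a para-chlorophenyl group, attached through the ring carbon para to the chlorine atom. These four different neighbours make C9 a stereocentre as drawn. C2 is a methylene group between S8 and C1, with two hydrogens and no other substituent. C5 and C1 each bear one hydrogen. The two carbon atoms bonded to sulfur are therefore substituted differently: C9 bears two carbon groups outside the ring, and C2 bears none.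

Which bonds break, and which form? Two bonds break, C9-S8 and C2-S8, and these are the two bonds that hold S8 in the ring. S8 departs with both of its oxygen atoms as `O=S=O`. No new bond forms between atoms that were apart in the reactant, and no hydrogen moves.

What becomes of the four carbon atoms left behind? They stay linked in the same sequence, now as an open chain. C9-C5 rises to a double bond. C1-C2 rises to a double bond. C5-C1 drops to a single bond. The result is the diene `[CH2:2]=[CH:1]/[CH:5]=[C:9](/C)c1ccc(Cl)cc1`. One of its ends is C9, which still carries the methyl group and the para-chlorophenyl group but now has three neighbours and is no longer a stereocentre. Its other end is C2, a methylene end.

Counted from the minimum at the reactant end of the path, the energies are electronic, at B3LYP-D3(BJ)/def2-SVP in the gas phase; how far a bond has come is measured by the share made of its change in Wiberg bond order from end to end of the path. 17.5 kcal/mol up to the saddle point, -1.2 kcal/mol from end to end of the path. The saddle point in numbers: C9-S8 2.49 Å (bond order 0.24) and C2-S8 2.23 Å (bond order 0.39). On the mean the two breaking bonds have come 58% of their way at the saddle point; the 408 steps of its class computed alike show a median of 54%, eight of ten between 50% and 58%: this step lies at the upper edge of that span, within a point of its end. Up to a reaction energy of +1.1 kcal/mol, their median, these steps make up the half with the lower reaction energies, with saddle points at a median of 54%; the other half at 55%: within a point of each other: in this class the two halves do not part; this step is of the half with the lower reaction energies. Three classes computed alike, in the order of their median reaction energies, each with that median and with the median of how far the bonds have come at its saddle points: a 1,3-dipolar cycloaddition of an azomethine ylide to an alkene, 258 steps: -43.0 kcal/mol, 27%; a rearrangement of an isocyanide to a nitrile, 195 steps: -19.3 kcal/mol, 61%; this step's class, 408 steps: +1.1 kcal/mol, 54%. Within 4 points of the median of this step's class: there lie eight of ten or more of its steps, and so much a next step of the class has to allow for. On the same geometries the more reliable ωB97M-V/def2-TZVP gives this step a barrier of 31.6 kcal/mol and a reaction energy of +10.5 kcal/mol. In electronic energy the step is therefore uphill, not downhill. At ωB97M-V/def2-TZVP the median reaction energy for this step's class would be about +14 kcal/mol in place of +1.1 kcal/mol. At ωB97M-V/def2-TZVP the median reaction energy for the 1,3-dipolar cycloaddition of an azomethine ylide to an alkene would be about -52 kcal/mol in place of -43.0 kcal/mol.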